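Bonds to make and break in `COC(=O)[C:1](/[CH:3]=[N:9]/C(F)F)=[N+:2]=[N-:6]>>COC(=O)[c:1]1[cH:3][n:9](C(F)F)[n:6][n:2]1`: N9-N6 is the one to make, and the list of bonds to break is empty. The step drawn here, read from left to right, is a ring closure of an alpha-diazoimine to a 1,2,3-triazole. The left side is one open-chain molecule carrying two formal charges. C1 is the diazo carbon, with a double bond to N2, and N2 has a double bond to the terminal N6; the formal plus stands on N2, the formal minus on N6. C3 is the imine carbon, drawn with a single bond to C1 and a double bond to N9. The right side is again one molecule, now with a five-membered ring, three of its atoms nitrogen, and no formal charge anywhere. N9-N6 is the new bond: it joins the imine nitrogen to the terminal nitrogen of the diazo group, and that closes the ring. C3-C1, drawn single on the left, is a ring bond of the triazole on the right. N9-C3 and N2-N6, both drawn double on the left, are ring bonds of the triazole too. N9 carries the difluoromethyl group, C1 the methyl ester group, and C3 one hydrogen. Energies, geometries and harmonic frequencies alike come from B3LYP-D3(BJ)/def2-SVP, gas phase; for both reaction energies the reactant side's energy is taken off the product side's: a difference between the reactant and the product, each at its lowest located minimum; in this class one molecule becomes another; 298.15 K, every species an ideal gas at 1 atm. The electronic reaction energy of this step, -10.0 kcal/mol, becomes -7.7 kcal/mol in free energy: the correction amounts to +2.3 kcal/mol. The entropy term alone comes to +1.4 kcal/mol: as many molecules leave as entered, and what changes is mostly vibration; beside the entropy term stands +0.9 kcal/mol of zero-point energy and thermal enthalpy. Over all 14,077 computed steps in which one molecule becomes another, whatever their class, none larger than 26 non-hydrogen atoms, the corrections have their median at 0.0 kcal/mol; -1.7 kcal/mol to +2.8 kcal/mol holds four in five; so a step of no known class is estimated by its electronic reaction energy unchanged, with 2.8 kcal/mol as the margin. In this class by itself 92 steps are counted: a median correction of +3.1 kcal/mol, with four in five from +2.3 kcal/mol to +3.7 kcal/mol; the step told here stands at the lower end of that range. The class's rule gives a further step's reaction energy in free energy as its electronic reaction energy plus 3.1 kcal/mol, give or take 0.8 kcal/mol, as far as that range reaches from the median; such a margin covers the correction alone and says nothing of how accurate either reaction energy is. Worked on this step, the rule by the count of molecules keeps -10.0 kcal/mol; computed: -7.7 kcal/mol; 2.3 kcal/mol apart, inside the count's margin of 2.8 kcal/mol. By the class's median, -10.0 kcal/mol plus 3.1 kcal/mol, the estimate for this step is -6.9 kcal/mol: a gap of 0.8 kcal/mol to the computed -7.7 kcal/mol, inside the class's margin of 0.8 kcal/mol; of the two the class's rule lands nearer.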